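`C[CH:6]=[N+:4]=[N-:5]` has a methyl group and one hydrogen on C6, the carbon at one end of the chain C6, N4, N5; N4 is the central nitrogen and N5 the terminal one. In `COC[CH:9]=[CH2:2]` the double bond runs from C9 to C2. C9 carries one hydrogen and the methoxymethyl group, and C2 is a plain methylene end. So the two alkene carbons are different partners for the two ends of the chain: one bears a substituent, the other does not. C6 and N5 each need an alkene carbon, and each drawn product is a ring of five atoms: C6, N4, N5, C9 and C2. In each product C6-N4 has dropped to a single bond, and C2-C9 has dropped to a single bond as well.

That leaves two ways to pair the ends. On path 1 the new bonds are C6-C2 and N5-C9, giving `COC[C@@H:9]1[CH2:2][C@@H:6](C)[N:4]=[N:5]1`. Here C9 with its side chain is bonded to N5, and C2 is the ring methylene between C9 and C6. On path 3 the new bonds are C6-C9 and N5-C2, giving `COC[C@H:9]1[CH2:2][N:5]=[N:4][C@H:6]1C`. Now C9 is bonded to C6, and the two substituted ring carbons are neighbours. Path 4 makes the bonds of path 3 and gives `COC[C@H:9]1[CH2:2][N:5]=[N:4][C@@H:6]1C`. Path 2 makes the bonds of path 1 and gives `COC[C@@H:9]1[CH2:2][C@H:6](C)[N:4]=[N:5]1`. Within each pair, the drawn products differ in configuration at C6, while C9 is drawn alike.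

Open questions for these notes: how far have the new bonds come at each transition state, how high is each barrier, and does the pairing of ends or the configuration at C6 go with the gaps?

By bond order is meant the Wiberg bond order in the IAO basis, at B3LYP-D3(BJ)/def2-SVP. Start with path 1, where C6-C2 stands at 35% of its change in bond order at the transition state of path 1, and N5-C9 stands at 27% of its change in bond order. On average the two forming bonds stand at 31% of their change in bond order. Its saddle point shows a synchronicity of 0.88 at the transition state of path 1.

Over to the other pairing, with path 3. C6-C9 stands at 35% of its change in bond order at the transition state of path 3, and N5-C2 stands at 32% of its change in bond order. On average the two forming bonds stand at 33% of their change in bond order. The saddle point here shows a synchronicity of 0.96 at the transition state of path 3.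

Path 4 has the bonds of path 3 with C6 inverted. C6-C9 stands at 34% of its change in bond order at the transition state of path 4, and N5-C2 stands at 29% of its change in bond order. On average the two forming bonds stand at 32% of their change in bond order. Its saddle point shows a synchronicity of 0.92 at the transition state of path 4.

Path 2 has the bonds of path 1 with C6 inverted. C6-C2 stands at 35% of its change in bond order at the transition state of path 2, and N5-C9 stands at 27% of its change in bond order. On average the two forming bonds stand at 31% of their change in bond order. Its saddle point shows a synchronicity of 0.88 at the transition state of path 2.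

Now the heights. What follows is electronic energy at ωB97M-V/def2-TZVP on geometries from B3LYP-D3(BJ)/def2-SVP in the gas phase wherever nothing else is named, with each barrier counted from the separated molecules. In rising order of the barrier in electronic energy above the separated molecules at ωB97M-V/def2-TZVP//B3LYP-D3(BJ)/def2-SVP in the gas phase: path 4, 11.9 kcal/mol; path 2, 13.1 kcal/mol, and path 1, 13.2 kcal/mol, about the same; path 3, 15.1 kcal/mol. On the fork itself, path 4 is favoured over path 2, of the paths computed, and the barrier in electronic energy above the separated molecules at ωB97M-V/def2-TZVP//B3LYP-D3(BJ)/def2-SVP in the gas phase of path 2 lies 1.2 kcal/mol above that of path 4. Paths 1 and 4 pair the ends differently, and the barrier in electronic energy above the separated molecules at ωB97M-V/def2-TZVP//B3LYP-D3(BJ)/def2-SVP in the gas phase of path 1 lies 1.3 kcal/mol above that of path 4. Paths 3 and 4 make the same bonds and differ at C6, and the barrier in electronic energy above the separated molecules at ωB97M-V/def2-TZVP//B3LYP-D3(BJ)/def2-SVP in the gas phase of path 3 lies 3.2 kcal/mol above that of path 4. The series as a whole covers a range of 3.2 kcal/mol between the lowest and the highest value of the barrier in electronic energy above the separated molecules at ωB97M-V/def2-TZVP//B3LYP-D3(BJ)/def2-SVP in the gas phase in the series.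

Where do the transition states stand between the starting molecules and the ring? The transition state is early in all four paths. Does one of the two new bonds run in front on path 3? C6-C9 and N5-C2 are about equally far along at the transition state of path 3.

Now the reaction energies of the four rings. Closing to `COC[C@@H]1C[C@@H](C)N=N1` gives a reaction energy of -44.4 kcal/mol in electronic energy between the separate, relaxed molecules of the two sides at ωB97M-V/def2-TZVP//B3LYP-D3(BJ)/def2-SVP in the gas phase on path 1. Closing to `COC[C@H]1CN=N[C@H]1C` gives a reaction energy of -41.7 kcal/mol in electronic energy between the separate, relaxed molecules of the two sides at ωB97M-V/def2-TZVP//B3LYP-D3(BJ)/def2-SVP in the gas phase on path 3. Closing to `COC[C@H]1CN=N[C@@H]1C` gives a reaction energy of -42.8 kcal/mol in electronic energy between the separate, relaxed molecules of the two sides at ωB97M-V/def2-TZVP//B3LYP-D3(BJ)/def2-SVP in the gas phase on path 4. Closing to `COC[C@@H]1C[C@H](C)N=N1` gives a reaction energy of -43.7 kcal/mol in electronic energy between the separate, relaxed molecules of the two sides at ωB97M-V/def2-TZVP//B3LYP-D3(BJ)/def2-SVP in the gas phase on path 2.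

One further set of barriers is worth keeping beside the first, from the geometry optimisations themselves. Here I note a 9.9 kcal/mol barrier in electronic energy above the separated molecules at B3LYP-D3(BJ)/def2-SVP in the gas phase on path 1. Then comes an 11.5 kcal/mol barrier in electronic energy above the separated molecules at B3LYP-D3(BJ)/def2-SVP in the gas phase on path 3. Next comes an 8.1 kcal/mol barrier in electronic energy above the separated molecules at B3LYP-D3(BJ)/def2-SVP in the gas phase on path 4. And there is a 9.7 kcal/mol barrier in electronic energy above the separated molecules at B3LYP-D3(BJ)/def2-SVP in the gas phase on path 2.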